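`O=[C:5]=[CH:2]Cl.CC(C)[CH:8]=[O:9]`

The question is what happens to the barrier and the transition state of the addition of `O=[C:5]=[CH:2]Cl` to an aldehyde when the group on C8 is changed from isopropyl to methyl.

Read from the drawings, the ketene carries one chlorine on C2, its terminal carbon, and C5 is its central carbon, bearing the ketene oxygen. The aldehyde is `CC(C)[CH:8]=[O:9]` in the isopropyl member and `C[CH:8]=[O:9]` in the methyl member, with C8 as its carbonyl carbon and O9 as its carbonyl oxygen. The one change sits directly on C8, an atom that takes up a new bond. Two bonds form, C2-C8 and C5-O9, while C2-C5 and C8-O9 each drop to a single bond. The product `CC(C)[C@@H]1OC(=O)[C@@H]1Cl` of the isopropyl member holds a four-membered ring, and `C[C@H]1OC(=O)[C@H]1Cl` is its methyl counterpart. In that ring the carbon bearing chlorine and the carbon bearing the varied group are neighbours.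

The forecaster reasoned that C8 would carry developing positive character in the transition state. It reasoned that the branched group should support that charge slightly better than methyl. It also expected a penalty from bringing the branched group close to the chlorine in a partly formed ring. It judged that this penalty would slightly outweigh the electronic benefit. It concluded that the methyl member should have the lower barrier and guessed a figure for the gap.

What follows is electronic energy at ωB97M-V/def2-TZVP on geometries from B3LYP-D3(BJ)/def2-SVP in the gas phase wherever nothing else is named, with each barrier counted from the separated molecules. On the ordering of the two members, the blind forecast that the methyl member would have the lower barrier does not hold: the barrier in electronic energy above the separated molecules at ωB97M-V/def2-TZVP//B3LYP-D3(BJ)/def2-SVP in the gas phase for the isopropyl member, 17.0 kcal/mol, is lower than that for the methyl member, 18.3 kcal/mol. The blind forecast of 1.3 kcal/mol for the gap by which the methyl member would lie below the other, both barriers taken in electronic energy above the separated molecules at ωB97M-V/def2-TZVP//B3LYP-D3(BJ)/def2-SVP in the gas phase, came out 2.6 kcal/mol too large. As a difference between the members, the barrier in electronic energy above the separated molecules at ωB97M-V/def2-TZVP//B3LYP-D3(BJ)/def2-SVP in the gas phase of the methyl member lies 1.3 kcal/mol above that of the isopropyl member.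

Attention now turns to the transition state of each member. The group stands on C8. The distance to read is C2-C8, the new bond at that atom, and then C5-O9, the new bond at the oxygen of the same carbonyl. The isopropyl member shows 2.32 Å for C2-C8 and 1.81 Å for C5-O9 at the transition state of the isopropyl member. The methyl member shows 2.35 Å for C2-C8 and 1.78 Å for C5-O9 at the transition state of the methyl member. The bond orders are of Wiberg's kind, in the IAO basis, at B3LYP-D3(BJ)/def2-SVP. With those bond orders in hand, the two members are about the same in the C2-C8 distance, the share of its change in bond order that C2-C8 has made and the share of its change in bond order that C5-O9 has made, all at the transition state. As for the position along the path, the transition state is early in both members.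

Where the step ends is the remaining structural question: the reaction energy in electronic energy between the separate, relaxed molecules of the two sides at ωB97M-V/def2-TZVP//B3LYP-D3(BJ)/def2-SVP in the gas phase for the isopropyl member, -38.5 kcal/mol, and that for the methyl member, -38.1 kcal/mol, are about the same. One further pair of barriers completes the comparison: the barrier in electronic energy above the separated molecules at B3LYP-D3(BJ)/def2-SVP in the gas phase for the isopropyl member, 13.3 kcal/mol, and that for the methyl member, 14.2 kcal/mol, are about the same.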